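`CC[CH:2]=[C:1]=O.Fc1cc(F)cc([CH:5]=[O:7])c1>>CC[C@@H:2]1[C:1](=O)[O:7][C@@H:5]1c1cc(F)cc(F)c1`

`O=[C:1]=[CH:2]F.Fc1cc(F)cc([CH:5]=[O:7])c1>>O=[C:1]1[C@H:2](F)[C@H:5](c2cc(F)cc(F)c2)[O:7]1`

The pair shown is made of two reactions of a single class: from left to right as drawn, a [2+2] cycloaddition of a ketene with a carbonyl compound to a beta-lactone each time.

Single change: the group on C2 of the ketene, an ethyl group in the ethyl member, a fluorine atom in the fluoro member. Left-hand side, each member: two separate molecules. One is the ketene, with C2 doubly bonded to C1, C1 doubly bonded to its oxygen, and one hydrogen on C2 beside the changed group. The other, the same in both members, is an aldehyde: C5 doubly bonded to O7, with one hydrogen on C5 and a benzene ring carrying two fluorine atoms meta to C5. Right-hand side, each member: one molecule, the beta-lactone, built on a four-membered ring of C1, C2, C5 and O7. C1 keeps its oxygen as a carbonyl group outside the ring; C5 keeps the difluorophenyl ring. Bonds, the same for both members: C2-C5 forms and C1-O7 forms, and these two close the ring. C2-C1 drops to a single bond and C5-O7 drops to a single bond; each of those pairs of atoms stays bonded, so what is gone is one bond of each double bond. Where the changed group sits: directly on C2, on both sides, so on an atom whose bonds change. On the left that atom is the end carbon of the ketene; on the right it is the ring carbon between C1 and C5, and the group shares it with one hydrogen.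

At neither level is a structure relaxed again: reactants and products stand as optimised at B3LYP-D3(BJ)/def2-SVP; neither the kind of energy nor the medium changes: each number is an electronic reaction energy in the gas phase; which member has the lower, that is the more negative, reaction energy is said only for differences above 1.0 kcal/mol; either member's reaction energy is a difference between the separate, relaxed molecules of the two sides: right-hand side less left-hand side.

For the reaction energy at B3LYP/def2-SVP the calculation returns -24.3 kcal/mol for the ethyl member and -35.3 kcal/mol for the fluoro member, so that the fluoro member lies 11.0 kcal/mol lower.

Taken at B3LYP-D3(BJ)/def2-SVP, the reaction energy is -31.1 kcal/mol in the ethyl member's case and -39.9 kcal/mol in the fluoro member's: the fluoro member is lower in reaction energy by 8.8 kcal/mol.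

The difference, the fluoro member's reaction energy less the ethyl member's, is itself a reaction energy: that of a formal exchange, the fluoro member's reaction run forwards and the ethyl member's run backwards.

On going from B3LYP/def2-SVP to B3LYP-D3(BJ)/def2-SVP the reaction energy of the ethyl member shifts by -6.8 kcal/mol, the one of the fluoro member by -4.6 kcal/mol; that takes the difference from -11.0 kcal/mol to -8.8 kcal/mol: a change of 2.2 kcal/mol.

The count for this class covers 461 pairs built from 357 reactions: this change of level shifts a reaction energy by 5.4 kcal/mol and the difference within a pair by 0.9 kcal/mol, median sizes; in eight pairs out of ten the difference changes by at most 1.5 kcal/mol; ranking is possible at B3LYP/def2-SVP for 396 pairs: at B3LYP-D3(BJ)/def2-SVP the ranking comes out the same in 379, opposite in none, too close to call in 17; this pair was itself counted.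

For one more pair from the class, the difference at B3LYP-D3(BJ)/def2-SVP can be put equal to the one at B3LYP/def2-SVP, a rule that is off by 1.5 kcal/mol or less eight times out of ten; the ranking is kept in 379 of 396 ranked pairs; single reaction energies are shifted at least twice as much, 5.4 kcal/mol against 0.9 kcal/mol in the median; the counts compare one setting with the other and give no verdict on either level.

Held against that rule, this pair's difference changes by 2.2 kcal/mol, outside the rule's 1.5 kcal/mol; and the fluoro member keeps the lower reaction energy from B3LYP/def2-SVP to B3LYP-D3(BJ)/def2-SVP.

How often such an estimate holds was counted on some computed cases of the class; for further cases it may hold less often.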